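`c1cncc([C@@H:7]([C:3]#[CH:1])[O:5][CH:2]=[CH2:8])c1`

On one carbon, C7, the reaction `c1cncc([C@@H:7]([C:3]#[CH:1])[O:5][CH:2]=[CH2:8])c1>>c1cncc([CH:7]=[C:3]=[CH:1][CH2:8][CH:2]=[O:5])c1` has a hydrogen, a pyridine ring, an ethynyl group and the ether oxygen O5. As drawn, from left to right, this step is a propargyl Claisen-type [3,3]-sigmatropic rearrangement to an allene.

What is the reactant? It is an ether with two different carbons on O5. One is C7, a stereocentre as drawn, with four different groups on it. The other is C2, a vinyl carbon that bears one hydrogen and is doubly bonded to the methylene end C8. The alkyne begins at C3, which is joined to C7, and ends at C1, a terminal carbon with one hydrogen.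

Where does the pyridine ring stand? Its nitrogen lies one ring carbon away from the carbon that bears C7. None of the ring's bonds changes in this step.

Which atoms react? Six atoms lie in a row: C1, C3, C7, O5, C2 and C8. The two ends of that chain, C1 and C8, are the atoms that join. At the saddle point these six atoms form a ring.

Which bonds change? The new bond C8-C1 forms between the ends of the chain, and O5-C7 breaks in the same step. C2-O5 rises to a double bond, and C8-C2 drops to a single bond. C7-C3 rises to a double bond, and C3-C1, a triple bond in the reactant, is a double bond in the product.

What is new in the product? C2 is now an aldehyde carbon with its hydrogen, and C7, C3 and C1 make up an allene. C7 bears the pyridine ring and a hydrogen, and C1 bears a hydrogen and the methylene C8, which links the allene to the aldehyde.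

Both barriers are electronic energies in the gas phase, counted from the reactant at its lowest located minimum, on geometries from B3LYP-D3(BJ)/def2-SVP. 31.5 kcal/mol at M06-2X/def2-TZVP, 30.5 kcal/mol at ωB97M-V/def2-TZVP: this step's barrier moves by -1.0 kcal/mol between the two. Of its class 112 steps are computed alike: for them that move has a median of -1.2 kcal/mol, and eight of ten lie between -1.8 kcal/mol and -0.9 kcal/mol: this step lies inside that span. Add the class's median to a barrier at M06-2X/def2-TZVP: in eight of ten or more of these steps the sum lay within 0.6 kcal/mol of the barrier at ωB97M-V/def2-TZVP; on a next step of the class allow for as much. This step's own sum, 30.3 kcal/mol, misses its barrier at ωB97M-V/def2-TZVP by 0.2 kcal/mol: within the allowance.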